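The bonds to be made and broken stand in the labelled reaction `C[N+:8]([B-:6](F)(F)[CH2:4][C:3](c1ccc(C#N)cc1)=[CH2:9])=[CH2:7]>>C[N:8]([B:6](F)F)[CH2:7][CH2:9][C:3](c1ccc(C#N)cc1)=[CH2:4]`: C9-C7 forms and C4-B6 breaks. The step drawn here, read from left to right, is a transfer of the allyl group from boron to the imine carbon within the adduct of an allylborane with an imine, over a ring of six, giving an aminoborane. The reactant has a four-coordinate boron, B6, which carries two fluorines, C4 and N8, with a formal negative charge on B6 and a formal positive charge on N8. N8 bears a methyl group and a double bond to C7, a methylene carbon. C4 is a methylene carbon joined to C3. C3 holds an aryl group, with a cyano group para to C3, and a double bond to C9, a methylene end. In the product, C7 and C9 are the two methylene carbons of a chain that runs from N8 to C3. N8-C7 drops to a single bond. C9-C3 drops to a single bond, and C3-C4 rises to a double bond, with C4 now the methylene end. B6 is three-coordinate in the product, bonded to two fluorines and N8, and neither B6 nor N8 carries a formal charge. At the saddle point in the calculation, the six reacting atoms B6, C4, C3, C9, C7 and N8 form a ring and lie roughly as in the boat form of cyclohexane. A barrier is counted from the reactant at its lowest located minimum; all barriers rest on electronic energies from B3LYP-D3(BJ)/def2-SVP; every structure stays as optimised in the gas phase; a solvent model changes the energy alone. For this step a barrier of 13.0 kcal/mol in the gas phase stands beside one of 14.6 kcal/mol in a conductor-like polarizable continuum model of toluene: the change of medium shifts the barrier by +1.6 kcal/mol. In the class as counted, 81 steps, the shifts centre on a median of +1.2 kcal/mol, with eight of ten inside +0.5 kcal/mol to +1.8 kcal/mol; this step, itself counted, lies within that span. Turning to a further step of this class, add 1.2 kcal/mol to the value in the gas phase, and the result estimates that step's barrier in the conductor-like model of toluene, the margin being 0.7 kcal/mol, the farthest that the span runs from its median; the margin takes up the spread of the shift: how near a continuum model comes to a real solvent is another matter; at 0.7 kcal/mol the margin is over half of the median's 1.2 kcal/mol: the rule says which way the barrier shifts rather than how far. On the present step 13.0 kcal/mol plus 1.2 kcal/mol comes out at 14.2 kcal/mol; the barrier computed in the conductor-like model of toluene is 14.6 kcal/mol; the gap, 0.4 kcal/mol, lies inside the margin; without the 1.2 kcal/mol of the rule the gap is 1.6 kcal/mol.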